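Which bonds have to be made and which have to be broken? Read them off the labelled atoms of this reaction: `COC(=O)[C:8]1=[C:6](c2cccc(F)c2)[CH2:1][C:3](=O)[O:7][CH2:9]1>>COC(=O)[C:8]([C:6](c1cccc(F)c1)=[CH2:1])=[CH2:9].O=[C:3]=[O:7]`. As drawn, from left to right, this step is a retro-hetero-Diels-Alder loss of carbon dioxide from a 3,6-dihydro-2-pyranone to a diene.

Two bonds break, C1-C3 and C9-O7. Does any new link appear between two atoms that were apart? None does, and you can check that by walking along the ring. The other four changes sit on bonds already present. C1-C6 rises to a double bond. C8-C9 rises to a double bond. O7-C3 rises to a double bond. C6-C8 drops to a single bond.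

Now, what does the reactant look like? It is a six-membered ring, and you can trace it as C3, O7, C9, C8, C6, C1 and back to C3. C3 is a carbonyl carbon: it bears an oxygen outside the ring and is joined to the ring oxygen O7, so the ring is a cyclic ester. C1 is a methylene group between C3 and C6. C9 is a methylene group between O7 and C8. C6 and C8 share the one carbon-carbon double bond of the ring, and neither of them bears a hydrogen. What do they bear? C8 carries a methyl ester group. C6 carries a phenyl ring with a fluorine in the meta position.

And what is new on the right? The ring is gone. C3 leaves with its two oxygens as carbon dioxide, and the open chain that remains is a diene ending in methylene groups at C1 and C9.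

The geometries come from B3LYP-D3(BJ)/def2-SVP; the barriers, electronic energies in the gas phase, count from the reactant at its lowest located minimum. Between B3LYP/def2-SVP and B3LYP-D3(BJ)/def2-SVP this step's barrier moves by -1.0 kcal/mol: from 39.8 kcal/mol to 38.8 kcal/mol. Of its class 476 steps are computed alike: for them that move has a median of -1.0 kcal/mol, and eight of ten lie between -1.7 kcal/mol and -0.1 kcal/mol: this step lies inside that span. For a next step of this class computed alike: add the class's median to the barrier at B3LYP/def2-SVP and allow for 0.9 kcal/mol: so near the sum came to the barrier at B3LYP-D3(BJ)/def2-SVP in eight of ten or more of these steps. For this step too the sum came within the allowance: 38.8 kcal/mol, 0.0 kcal/mol from its barrier at B3LYP-D3(BJ)/def2-SVP.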